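`O=[S:6]1(=O)[CH2:3][CH:5]=[CH:4][C:10](c2ccccc2)=[CH:8][CH2:2]1`

The sulfur S6 carries two doubly bonded oxygens and sits in the ring between two methylene carbons, C2 and C3. Each of these methylene carbons has an alkene carbon as its other ring neighbour: C3 is bonded to C5, and C2 is bonded to C8. C8 bears one hydrogen and is double-bonded to C10, and C10 carries a phenyl group. C5 and C4 each bear one hydrogen and are double-bonded to each other, and a single bond joins C4 to C10. The ring has seven members, in the order S6, C3, C5, C4, C10, C8, C2. The phenyl group therefore stands on an inner carbon of the diene, two bonds away from C2 and three bonds away from C3 along the carbon chain. The reaction as drawn is `O=[S:6]1(=O)[CH2:3][CH:5]=[CH:4][C:10](c2ccccc2)=[CH:8][CH2:2]1>>O=[S:6]=O.c1ccc(/[C:10](=[CH:4]/[CH:5]=[CH2:3])[CH:8]=[CH2:2])cc1`.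

As drawn, from left to right, this step is a cheletropic loss of sulfur dioxide from a 2,7-dihydrothiepine 1,1-dioxide to a hexa-1,3,5-triene whose middle double bond is cis along the chain.

Two bonds break, C3-S6 and C2-S6, and both belong to the same sulfur, which leaves with its two oxygens as `O=S=O`. C3-C5 rises to a double bond, C4-C10 rises to a double bond, and C8-C2 rises to a double bond. C5-C4 drops to a single bond, and C10-C8 drops to a single bond. The new open chain is `c1ccc(/[C:10](=[CH:4]/[CH:5]=[CH2:3])[CH:8]=[CH2:2])cc1`, and C3 and C2 are its two methylene ends, each double-bonded to carbon and free of sulfur.

One level throughout, B3LYP-D3(BJ)/def2-SVP, gas phase, geometries and harmonic frequencies included; in this class one molecule passes through the saddle point; each barrier is taken from the reactant at its lowest located minimum. Vibrations keep half a quantum each even at absolute zero: the zero-point energy; its change on the way to the saddle point goes into the barrier. The electronic barrier of this step, 20.0 kcal/mol, becomes 17.3 kcal/mol with zero-point energy: the correction amounts to -2.7 kcal/mol. Four in five of 109 counted steps of the class show a correction from -3.0 kcal/mol to -2.5 kcal/mol, median -2.7 kcal/mol; this step's correction lies inside that range. The rule to carry over: electronic barrier less 2.7 kcal/mol gives the barrier with zero-point energy, within 0.3 kcal/mol for at least four in five counted steps. Applied here the rule yields 17.3 kcal/mol, the calculation 17.3 kcal/mol; that leaves 0.0 kcal/mol, which is inside the margin. With the geometries unchanged, a better level, ωB97M-V/def2-TZVP, gives this step an electronic barrier of 37.3 kcal/mol.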